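Which groups sit on or next to the reacting atoms of the step drawn as `C[C:6]1=[CH:5][CH:1]=[C:8]([N+](=O)[O-])[CH2:4][S:2](=O)(=O)[CH2:9]1>>C[C:6](/[CH:5]=[CH:1]\[C:8]([N+](=O)[O-])=[CH2:4])=[CH2:9].O=[S:2]=O`?

As drawn, from left to right, this step is a cheletropic loss of sulfur dioxide from a 2,7-dihydrothiepine 1,1-dioxide to a hexa-1,3,5-triene whose middle double bond is cis along the chain.

The reacting atoms are S2, C4 and C9. S2 bears two doubly bonded oxygens and is joined to the methylene carbons C4 and C9, each of which carries two hydrogens. The neighbour of C4 on the far side is C8, which bears a nitro group and no hydrogen. The neighbour of C9 on the far side is C6, which bears a methyl group and no hydrogen. Between C8 and C6 stand C1 and C5, each with one hydrogen.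

What is each molecule? The left side holds one molecule, a seven-membered ring of six carbons and one sulfur. The right side holds two molecules: sulfur dioxide, which contains S2, and an open chain of six carbons that ends in the methylene carbons C4 and C9.

Which bonds are gone, and which are new? Two bonds break: C4-S2 and C9-S2. C4-C8 rises to a double bond, C1-C5 rises to a double bond, and C6-C9 rises to a double bond. C8-C1 drops to a single bond, and C5-C6 drops to a single bond.

Both levels are run on one set of geometries, from B3LYP-D3(BJ)/def2-SVP; all energies are electronic energies in the gas phase; reaction energies are differences between the separate, relaxed molecules of the two sides.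

At B3LYP-D3(BJ)/def2-SVP this step's reaction energy is 19.4 kcal/mol; at ωB97M-V/def2-TZVP it is 25.3 kcal/mol; that is a shift of +5.9 kcal/mol.

For this class (137 counted steps), the shift has its median at +7.2 kcal/mol; +5.3 kcal/mol to +8.6 kcal/mol holds eight of ten; this step, one of those counted, lies inside that span.

For a further step in this class, the reaction energy at ωB97M-V/def2-TZVP is estimated as the one at B3LYP-D3(BJ)/def2-SVP plus 7.2 kcal/mol, with a margin of 1.9 kcal/mol, as far as that span reaches from the median; what the margin covers is the shift's spread among the counted steps, not the error of either level.

This step by the rule: 19.4 kcal/mol plus 7.2 kcal/mol comes to 26.6 kcal/mol, where ωB97M-V/def2-TZVP gives 25.3 kcal/mol; the difference, 1.3 kcal/mol, is inside the margin.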